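Which bonds have to be made and broken in `C1C[C:3](=[CH2:6])[C:8](=[CH2:9])C1.c1coc([CH:7]=[S:1])n1>>c1coc([C@H:7]2[CH2:6][C:3]3=[C:8](CCC3)[CH2:9][S:1]2)n1`, and what stands on each side of this step? As drawn, from left to right, this step is a hetero-Diels-Alder reaction of a diene with a thiocarbonyl compound. C6-C7 and C9-S1 are the two bonds that have to be made, and no pair of atoms loses its bond outright. The double bonds change their places. C7-S1 drops to a single bond. C6-C3 and C8-C9 each drop to a single bond, and C3-C8 rises to a double bond. Two molecules stand on the left. The diene is a cyclopentane ring in which the neighbouring ring carbons C3 and C8 each carry an exocyclic methylene group; C6 and C9 are the methylene ends, with two hydrogens each. The thiocarbonyl compound is a thioaldehyde. Its carbon, C7, carries a hydrogen and an oxazole ring, attached through the ring carbon between oxygen and nitrogen, and its sulfur, S1, carries no substituent. One molecule stands on the right, a bicycle. The new six-membered ring holds S1 as its one heteroatom and shares the edge C3-C8 with the five-membered ring. C7 is a stereocentre in the product, drawn with one definite configuration. For both reaction energies the reactant side's energy is taken off the product side's: a difference between the separate, relaxed molecules of the two sides; everything here is at B3LYP-D3(BJ)/def2-SVP in the gas phase, the geometries and harmonic frequencies too; in this class two molecules become one. This step's reaction energy: -42.3 kcal/mol in electronic energy, -38.4 kcal/mol with zero-point energy; the correction is +3.9 kcal/mol. The correction is a change in zero-point energy, the energy that every vibration keeps even at absolute zero: where two molecules join, part of their translation and rotation turns into new vibrations, which add to the product side's zero-point energy. Leaving the class aside and counting all 30,156 computed steps in which two molecules become one, none larger than 28 non-hydrogen atoms, the median of the corrections is +4.5 kcal/mol and four in five fall between +3.4 kcal/mol and +5.6 kcal/mol; a step of an unknown class can go by the rule by the count of molecules: add 4.5 kcal/mol to its electronic reaction energy, with a margin of 1.1 kcal/mol. That count is mostly of cycloadditions, though, and a whole class of any kind can lie outside its margin. In this class by itself 160 steps are counted: a median correction of +3.9 kcal/mol, with four in five from +3.1 kcal/mol to +4.7 kcal/mol; the step told here stands inside that range. For a further step of the class: add 3.9 kcal/mol to its electronic reaction energy to obtain the one with zero-point energy; margin 0.8 kcal/mol, that range's farthest reach from its median, which covers at least four in five of the counted steps; what the margin covers is the correction's spread, not the error of a reaction energy. On this step, by the count of molecules alone, -42.3 kcal/mol plus 4.5 kcal/mol gives -37.8 kcal/mol, which lies 0.6 kcal/mol from the computed -38.4 kcal/mol: inside the count's margin of 1.1 kcal/mol. With the class's median, -42.3 kcal/mol plus 3.9 kcal/mol, the estimate for this step, -38.4 kcal/mol, meets the computed value to the tenth; on this step the class's rule is the closer of the two.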